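The step `CCOc1cc[c:5]([O:3][C:1](C)=[S:9])cc1>>CCOc1cc[c:5]([S:9][C:1](C)=[O:3])cc1` asks for one new bond, C5-S9, and the loss of another, C5-O3. As drawn, from left to right, this step is a 1,3 shift of an aryl group from oxygen to sulfur in O-aryl thiono compounds. The ring carbon C5 leaves O3 and takes S9; the ethoxy group on the ring and the methyl group on C1 stay where they are drawn. Around C1 the drawing changes too: O3-C1 rises to a double bond and C1-S9 drops to a single bond. Between these two structures lies one saddle point, and a review has to say what number belongs to it. How high is that point? Above which structure is it counted, and in what kind of energy? How much of the number belongs to the level of theory, with the geometries held fixed?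

Here the level is ωB97M-V/def2-TZVP//B3LYP-D3(BJ)/def2-SVP in the gas phase, energies are told in electronic energy and a barrier is measured from the reactant at its lowest located minimum, save where something else is named. The calculation finds the saddle point at the top of a 46.3 kcal/mol barrier at ωB97M-V/def2-TZVP//B3LYP-D3(BJ)/def2-SVP in the gas phase, in electronic energy, above the reactant at its lowest located minimum. That figure is one of several that the same saddle point can carry. What happens when the geometries stay and the electronic energies are taken at other levels? The barrier in electronic energy above the reactant at its lowest located minimum in the gas phase, always with the saddle point and the minima on both sides as optimised at B3LYP-D3(BJ)/def2-SVP, comes to 43.9 kcal/mol at B3LYP-D3(BJ)/def2-SVP, 42.0 kcal/mol at B3LYP-D3(BJ)/def2-TZVP, 50.1 kcal/mol at M06-2X/6-31G(d), 46.3 kcal/mol at ωB97X-D/6-311+G(d,p) and 46.3 kcal/mol at ωB97M-V/def2-TZVP. Each of these can be held against the level that supplied the geometries. The first comparison changes the basis set alone: set against B3LYP-D3(BJ)/def2-SVP, B3LYP-D3(BJ)/def2-TZVP//B3LYP-D3(BJ)/def2-SVP lowers the barrier, counted from the reactant at its lowest located minimum, by 1.9 kcal/mol; both barriers are in electronic energy in the gas phase. The next brings in another functional and another basis set: set against B3LYP-D3(BJ)/def2-SVP, M06-2X/6-31G(d)//B3LYP-D3(BJ)/def2-SVP raises the barrier, counted from the reactant at its lowest located minimum, by 6.2 kcal/mol; both barriers are in electronic energy in the gas phase. The third pairing also changes both: set against B3LYP-D3(BJ)/def2-SVP, ωB97X-D/6-311+G(d,p)//B3LYP-D3(BJ)/def2-SVP raises the barrier, counted from the reactant at its lowest located minimum, by 2.4 kcal/mol; both barriers are in electronic energy in the gas phase.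

Where does the path lead, now that S9 carries the ring and O3 is the double-bonded atom on C1? The step ends with a -11.6 kcal/mol reaction energy at B3LYP-D3(BJ)/def2-SVP in the gas phase, in electronic energy, between the minima at the two ends of the path. The same path has a -12.9 kcal/mol reaction energy at ωB97M-V/def2-TZVP//B3LYP-D3(BJ)/def2-SVP in the gas phase, in electronic energy, between the minima at the two ends of the path.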